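In `C[c:2]1[n:5][n:9][n:3](-c2cccc(-c3ccc(F)cc3)c2)[n:6]1>>C[C:2]#[N+:6][N-:3]c1cccc(-c2ccc(F)cc2)c1.[N:5]#[N:9]`, the bonds that have to be broken are C2-N5 and N3-N9, and the two bonds that change in order are C2-N6 and N9-N5. As drawn, from left to right, this step is a loss of dinitrogen from a 2,5-disubstituted tetrazole to a nitrile imine. The reactant `C[c:2]1[n:5][n:9][n:3](-c2cccc(-c3ccc(F)cc3)c2)[n:6]1` is built on a five-membered ring of one carbon atom and four nitrogen atoms, which runs from C2 through N5, N9, N3 and N6 and back to C2. C2 carries a methyl group and has N5 and N6 as its ring neighbours. N3 lies between N9 and N6 and carries the aryl substituent, a phenyl ring joined to the nitrogen atom. At a meta position this phenyl ring bears a second phenyl ring, which has a fluorine atom para to the bond between the two rings. N5 and N9 are neighbours in the ring, and C2-N5 and N3-N9 are the two ring bonds that tie this pair to the remaining ring atoms. No bond of the methyl group or of the aryl substituent changes in this step. Breaking C2-N5 and N3-N9 opens the five-membered ring and releases N5 and N9 as `[N:5]#[N:9]`, in which N9-N5 is a triple bond. The other product, `C[C:2]#[N+:6][N-:3]c1cccc(-c2ccc(F)cc2)c1`, is an open chain in which C2-N6 is drawn as a triple bond. In this chain, N6 bears a formal positive charge, and N3, still carrying the aryl substituent, bears a formal negative charge. Electronic energies in the gas phase, barriers from the reactant at its lowest located minimum; both levels on geometries from B3LYP-D3(BJ)/def2-SVP. +0.1 kcal/mol: by so much this step's barrier moves from B3LYP/def2-SVP, 39.0 kcal/mol, to B3LYP-D3(BJ)/def2-SVP, 39.1 kcal/mol. The class's own record, 171 steps computed alike: a median move of -0.1 kcal/mol, eight of ten from -0.6 kcal/mol to +0.2 kcal/mol: this step lies inside that span. A small median move, -0.1 kcal/mol: what counts on a next step of this class computed alike is the allowance, 0.5 kcal/mol around the barrier at B3LYP/def2-SVP with the median added: it held in eight of ten or more of these steps. For this step the sum is 38.9 kcal/mol and the barrier at B3LYP-D3(BJ)/def2-SVP 39.1 kcal/mol: 0.2 kcal/mol apart, within the allowance; taken as it is, the barrier at B3LYP/def2-SVP misses that at B3LYP-D3(BJ)/def2-SVP by 0.1 kcal/mol; this step is itself among the 171 steps counted.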